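On the left of `[CH:1]#[N+:5][NH-:9].C1CC[C:7](=[O:2])C1>>C1CC[C:7]2(C1)[NH:9][N:5]=[CH:1][O:2]2`, a single hydrogen is the one substituent at each end of the three-atom chain, and two methylene groups flank the carbonyl carbon of the ketone. As drawn, from left to right, this step is a 1,3-dipolar cycloaddition of a nitrile imine to a carbonyl group.

The nitrile imine is `[CH:1]#[N+:5][NH-:9]`. Its carbon C1 bears one hydrogen and is triply bonded to N5. The central atom N5 bears no hydrogen, carries the formal positive charge and is singly bonded to N9. At the far end, N9 bears one hydrogen and carries the formal negative charge, leaving the chain neutral overall, with C1 and N9 as its two termini. The partner is cyclopentanone, `[O:2]=[C:7]1CCCC1`, a five-membered carbocycle whose ring carbons bear hydrogen alone, apart from the carbonyl carbon. That carbon is C7, doubly bonded to O2 and joined to the two methylene groups of the ring. O2 has no other bond.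

Two bonds form. C1-O2 joins one terminus of the chain to the carbonyl oxygen, and N9-C7 joins the other terminus to the carbonyl carbon. As drawn, no bond breaks outright. C1-N5 drops to a double bond, and O2-C7 drops to a single bond.

What is new in the product, `[CH:1]1=[N:5][NH:9][C:7]2(CCCC2)[O:2]1`, is a five-membered ring running through C1, N5, N9, C7 and O2 in that order. It shares C7 with the carbocycle, and C7 is now a spiro centre bearing O2 and N9 beside its two methylene groups. C1 retains its hydrogen, N9 retains its hydrogen, and no formal charge remains.

Counted from the separated molecules; in this class two molecules meet at the saddle point; all at B3LYP-D3(BJ)/def2-SVP, geometries and harmonic frequencies too, as ideal gases at 298.15 K and 1 atm each. The Gibbs free energy of activation is the electronic barrier plus the changes in zero-point energy and thermal enthalpy, plus the entropy term, which is minus the temperature times the change in entropy. The barrier goes from 8.0 kcal/mol in electronic energy to 20.5 kcal/mol in free energy: by +12.5 kcal/mol. Two molecules become one unit at the saddle point, so free motion turns into vibration: the entropy term alone comes to +11.6 kcal/mol. In the 39 reactions counted for this class the median correction is +13.7 kcal/mol, four in five from +12.8 kcal/mol to +14.8 kcal/mol; here it lies under that range. For a further reaction of the class: its electronic barrier plus 13.7 kcal/mol, margin 1.1 kcal/mol: enough in at least four of five counted reactions. For this reaction the sum is 21.7 kcal/mol, the computed barrier 20.5 kcal/mol: a gap of 1.2 kcal/mol, outside the margin.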